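`C[B:5](C)[C@H:1]1[CH:3]=[CH:6][CH:4]=[C:9]1c1cccc(Cl)c1>>C[B:5](C)[C@@H:3]1[CH:1]=[C:9](c2cccc(Cl)c2)[CH:4]=[CH:6]1`

`C[B:5](C)[C@H:1]1[CH:3]=[CH:6][CH:4]=[C:9]1C1CC1>>C[B:5](C)[C@@H:3]1[CH:1]=[C:9](C2CC2)[CH:4]=[CH:6]1`

One class holds both reactions shown: taken from left to right as drawn, either one is a [1,5]-sigmatropic shift of a boryl group around a cyclopentadiene ring.

One group is swapped, and it's the substituent on C9: the 3-chlorophenyl member has a benzene ring there with chlorine meta to the link, and the cyclopropyl member has a three-membered carbon ring. Each side of each reaction is a single molecule, and the two sides are isomers. Left-hand side, in both members: a cyclopentadiene ring of five carbons, C1, C3, C6, C4 and C9, with a dimethylboryl group attached through B5 to C1. C1 is the saturated ring carbon, bearing B5 and one hydrogen. Right-hand side, in both members: B5 sits on C3, and C3 is the saturated ring carbon, bearing B5 and one hydrogen.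

Bonds, as drawn, in both members: the B5-C3 bond forms and the B5-C1 bond breaks. In the ring, C1-C9 rises to a double bond and C6-C4 rises to a double bond. C3-C6 drops to a single bond and C4-C9 drops to a single bond.

Where the swapped group sits: on C9 on both sides, so directly on an atom whose ring bonds change. On the left-hand side, C9 is also bonded to C1, the carbon holding boron. On the right-hand side, C1 stands between C9 and C3, which puts C9 two ring bonds from the carbon holding boron.

What is compared throughout is the electronic reaction energy at B3LYP-D3(BJ)/def2-SVP; the structures of reactants and products were optimised once, in the gas phase, and both media use them; one definition serves both members: right-hand side less left-hand side, taken between the reactant and the product, each at its lowest located minimum; lower means further towards the negative; at 1.0 kcal/mol or less apart, two reaction energies are too close to call.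

The 3-chlorophenyl member's reaction energy in the gas phase amounts to 2.6 kcal/mol, the cyclopropyl member's to 1.1 kcal/mol: a difference of 1.5 kcal/mol, and the cyclopropyl member lies lower.

In a conductor-like polarizable continuum model of toluene the reaction energy of the 3-chlorophenyl member is 2.7 kcal/mol and that of the cyclopropyl member 1.2 kcal/mol, so that the cyclopropyl member lies 1.5 kcal/mol lower.

Subtracting the 3-chlorophenyl member's reaction energy from the cyclopropyl member's gives the energy of a formal exchange: the cyclopropyl member's reaction forwards, the 3-chlorophenyl member's backwards.

From the gas phase to the conductor-like model of toluene, +0.1 kcal/mol is the shift of the 3-chlorophenyl member's reaction energy and +0.1 kcal/mol that of the cyclopropyl member's; the difference is -1.5 kcal/mol both times: unchanged to the tenth.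

Within the class (65 counted pairs from 50 reactions), a pair's difference changes by a median of 0.2 kcal/mol, against 0.1 kcal/mol for a reaction energy alone, both as sizes; in eight pairs out of ten the change is 0.4 kcal/mol or less; for the 47 pairs that can be ranked in the gas phase, the ranking in the conductor-like model of toluene is the same in 46, reversed in none and too close to call in 1; this pair was itself counted.

For a pair of the class that was not counted, the difference in the gas phase is kept as the estimate in the conductor-like model of toluene, with 0.4 kcal/mol either way covering eight cases out of ten; in 46 of the 47 ranked pairs the lower member stays the same; in this class one reaction energy alone shifts no more than a difference changes: 0.1 kcal/mol against 0.2 kcal/mol in the median; what is measured is the change of medium, not the error of the continuum model.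

In this pair the difference is the same to the tenth at both settings, within the rule's 0.4 kcal/mol; the ranking is the same both times: the cyclopropyl member lies lower in the gas phase and in the conductor-like model of toluene.

How often such an estimate holds was counted on some computed cases of the class; for further cases it may hold less often.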